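What number should I quote as the barrier of this reaction, when one saddle point seems to come with several values?

Let us begin with the structures as drawn: `C=C[C:9](C(=O)OC)=[N+:1]=[N-:7].C[C:8]#[C:5]C=O>>C=C[C@@:9]1(C(=O)OC)[N:1]=[N:7][C:5](C=O)=[C:8]1C`. In the diazo compound, C9 carries a vinyl group and the ester group, and it is bonded to N1, which is bonded to N7. In the alkyne, C8 carries a methyl group and C5 carries the aldehyde group. Two bonds form, C9-C8 and N7-C5, and the reacting atoms make a ring of five atoms at the transition state. C9-N1 drops to a single bond, and C8-C5 goes from a triple to a double bond.

The step drawn here, read from left to right, is a 1,3-dipolar cycloaddition of a diazo compound to an alkyne.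

Two questions are open. How does the number change with the kind of energy, and from where is it counted?

The setting, unless another is named: electronic energy, ωB97M-V/def2-TZVP//B3LYP-D3(BJ)/def2-SVP, the gas phase, with a barrier measured from the separated molecules. In that setting the saddle point has an 18.0 kcal/mol barrier above the separated molecules, in electronic energy at ωB97M-V/def2-TZVP//B3LYP-D3(BJ)/def2-SVP in the gas phase.

Now take the kinds of energy one at a time. Zero-point energy is the vibrational energy that a molecule keeps even in its lowest state. With that term included, the saddle point has an 18.9 kcal/mol barrier above the separated molecules, in electronic energy with zero-point energy at ωB97M-V/def2-TZVP//B3LYP-D3(BJ)/def2-SVP in the gas phase. Enthalpy comes next, with an 18.4 kcal/mol barrier above the separated molecules, in enthalpy at ωB97M-V/def2-TZVP//B3LYP-D3(BJ)/def2-SVP in the gas phase. Free energy brings a 32.2 kcal/mol barrier above the separated molecules, in free energy (harmonic, 1 atm) at ωB97M-V/def2-TZVP//B3LYP-D3(BJ)/def2-SVP in the gas phase. The Grimme treatment of the low modes brings a 32.7 kcal/mol barrier above the separated molecules, in free energy (low modes after Grimme, 1 atm) at ωB97M-V/def2-TZVP//B3LYP-D3(BJ)/def2-SVP in the gas phase. The standard state is the remaining choice. For the harmonic free energy, the saddle point then has a 30.3 kcal/mol barrier above the separated molecules, in free energy (harmonic, 1 M) at ωB97M-V/def2-TZVP//B3LYP-D3(BJ)/def2-SVP in the gas phase. With the Grimme low modes, the same change of standard state gives a 30.8 kcal/mol barrier above the separated molecules, in free energy (low modes after Grimme, 1 M) at ωB97M-V/def2-TZVP//B3LYP-D3(BJ)/def2-SVP in the gas phase.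

All of these counts began at the separated molecules. The two molecules also form a complex, and that complex is a second starting point. From there, the electronic energy gives a 25.3 kcal/mol barrier above the complex of the two partners, in electronic energy at ωB97M-V/def2-TZVP//B3LYP-D3(BJ)/def2-SVP in the gas phase. The Grimme free energy, from that same complex, gives a 26.7 kcal/mol barrier above the complex of the two partners, in free energy (low modes after Grimme, 1 atm) at ωB97M-V/def2-TZVP//B3LYP-D3(BJ)/def2-SVP in the gas phase.

How far apart do the two zeros lie at the level of the geometries? Counted from the complex of the two partners the barrier in electronic energy at B3LYP-D3(BJ)/def2-SVP in the gas phase is 10.2 kcal/mol higher than counted from the separated molecules. The depth of the complex is no sharp number here: in a double-zeta basis close partners borrow each other's basis functions, and that lowers both the complex and the transition state by a few kcal/mol against the separated molecules.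

Where does the step lead? The step has a reaction energy that comes to -38.0 kcal/mol between the minima at the two ends of the path, in electronic energy at ωB97M-V/def2-TZVP//B3LYP-D3(BJ)/def2-SVP in the gas phase. The same path has a reaction energy that comes to -31.6 kcal/mol between the minima at the two ends of the path, in electronic energy at B3LYP-D3(BJ)/def2-SVP in the gas phase.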